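Start with the groups at the reacting atoms, as you can read them off the drawing: `O=[N+]([O-])c1ccc[c:9]([C:6](=O)[N:4]=[N+:1]=[N-:7])c1>>[N:7]#[N:1].O=[N+]([O-])c1ccc[c:9]([N:4]=[C:6]=O)c1`. As drawn, from left to right, this step is a Curtius rearrangement. What do you have on the left? One molecule, `[N-:7]=[N+:1]=[N:4][C:6](=O)[c:9]1cccc([N+](=O)[O-])c1`, meta-nitrobenzoyl azide. Its ring carbon C9 bears the carbonyl carbon C6, and a nitro group stands meta to C9. C6 holds the carbonyl oxygen and a single bond to N4. N4 begins a chain of three nitrogens, N4, N1 and N7, joined by double bonds; N1 carries a formal plus charge and N7 a formal minus charge. And on the right? Two molecules. One is dinitrogen, `[N:7]#[N:1]`, made of N7 and N1, neither with a formal charge. The other is meta-nitrophenyl isocyanate, `O=[C:6]=[N:4][c:9]1cccc([N+](=O)[O-])c1`, in which N4 stands on the ring at C9, and C6 is bonded to N4 and to the oxygen, each by a double bond. Which bond is new? C9-N4 forms. Which bonds are gone? C9-C6 breaks, and N4-N1 breaks. And the two that remain between their atoms? C6-N4 rises to a double bond, and N1-N7, drawn double on the left, is drawn triple on the right.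

A reaction energy is the difference between the separate, relaxed molecules of the two sides; the two levels differ in how the energy is computed, not in the structures: the geometries are those of B3LYP-D3(BJ)/def2-SVP; electronic energies in the gas phase are used throughout. This step's reaction energy is -47.3 kcal/mol at B3LYP/def2-SVP and -44.1 kcal/mol at B3LYP-D3(BJ)/def2-SVP: a shift of +3.2 kcal/mol. Within the class, over 224 counted steps, the shift has its median at +3.2 kcal/mol; +2.4 kcal/mol to +3.8 kcal/mol holds eight of ten; this step, one of those counted, lies inside that span. For a further step in this class, the estimate of the reaction energy at B3LYP-D3(BJ)/def2-SVP is the value at B3LYP/def2-SVP plus 3.2 kcal/mol, give or take 0.8 kcal/mol, as far as that span reaches from the median; it is the shift's spread that the margin measures: how near either level comes to the true value is another matter. On this step -47.3 kcal/mol plus 3.2 kcal/mol gives -44.1 kcal/mol, which is the value computed at B3LYP-D3(BJ)/def2-SVP to the tenth. B3LYP-D3(BJ)/def2-SVP puts this step's reaction energy too high: on the same geometries ωB97M-V/def2-TZVP gives -53.0 kcal/mol.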